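Which bonds change in `CC(=O)O[C:6](CCC/[CH:3]=[CH:1]/[CH:4]=[CH2:7])=[CH2:9]>>CC(=O)O[C@@:6]12CCC[C@@H:3]1[CH:1]=[CH:4][CH2:7][CH2:9]2`, and how high is the barrier of this step?

As drawn, from left to right, this step is an intramolecular Diels-Alder reaction.

C6 carries the acetoxy group through the ester oxygen, and C6 is doubly bonded to C9, a methylene end with no substituent. C6 also carries a chain of three methylene groups, and the other end of that chain is bonded to C3. C3 bears one hydrogen and is doubly bonded to C1. C1 bears one hydrogen and is singly bonded to C4, which bears one hydrogen as well. C4 is doubly bonded to C7, another methylene end. The reactant therefore holds a diene of four carbons, C3, C1, C4 and C7, and an alkene of two carbons, C6 and C9, in one molecule, with the chain linking C3 to C6. The acetoxy group is the only substituent on the alkene beyond the chain, and C7 and C9 carry hydrogen alone.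

Two bonds form. C7-C9 joins the two methylene ends. C3-C6 joins the two carbons that the chain already links. C9-C6 drops to a single bond. C1-C3 drops to a single bond, and so does C7-C4. C4-C1 rises to a double bond. No bond breaks, and the reactant and the product are isomers.

The product has two new rings, which share the new C3-C6 bond: a six-membered carbocycle that holds the double bond C4-C1, and a five-membered carbocycle closed by the three methylene groups of the chain. C6 now bears the acetoxy group and three ring carbons, with no hydrogen on it, and C3 bears one hydrogen and three ring carbons.

Both barriers count from the reactant at its lowest located minimum, at B3LYP-D3(BJ)/def2-SVP, with geometries and harmonic frequencies of that level, as an ideal gas at 298.15 K and 1 atm; in this class one molecule passes through the saddle point.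

Added here are the changes in zero-point energy and thermal enthalpy and the entropy term, which is minus the temperature times the change in entropy.

22.1 kcal/mol in electronic energy, 25.8 kcal/mol in free energy: a correction of +3.7 kcal/mol.

The entropy term alone comes to +4.5 kcal/mol: a single molecule keeps its translation and nearly all its rotation on the way to the saddle point.

Over 338 counted reactions of the class: a median of +4.1 kcal/mol, +2.8 kcal/mol to +5.1 kcal/mol for four in five; here it lies inside that range.

Adding 4.1 kcal/mol to the electronic barrier of each of these reactions gave the one in free energy to within 1.3 kcal/mol in at least four cases in five: the margin to keep.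

Here: 26.2 kcal/mol by the sum, 25.8 kcal/mol by the calculation: 0.4 kcal/mol apart, inside the margin.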